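How far is the barrier of `C=[C:3](O[C:4](N)=[O:6])[C:5](C)=O>>C=[C:3]1O[C:4]1(N)[O:6][C:5](C)=O` corrected, and what margin do I keep on a further step of its kind?

C4-C3 and C5-O6 have to be made, and C3-C5 has to be broken. Sorted by what happens to the bonds, this step stands with steps that start from one molecule, from two public data sets, recomputed at one level, in which likewise a carbon-carbon bond forms, a carbon-oxygen bond forms, a carbon-carbon bond breaks and a carbon-oxygen double bond becomes a single bond. Of a structure only the changing bonds, and which of them have an atom in common, decide on membership; 10 non-hydrogen atoms is the largest member's size.

Let us go through the drawing patiently. The reactant is one open-chain molecule built around C3. C3 carries a methylene end through a carbon-carbon double bond, an oxygen that leads on to C4, and an acetyl group attached through C5. C4 is a carbonyl carbon: it bears that oxygen, an amino group and O6 as its doubly bonded oxygen. C5 bears a methyl group and its own carbonyl oxygen. Breaking C3-C5 takes the acetyl group off C3, and the new bond C5-O6 places it on O6. C4-O6 drops to a single bond. The new bond C4-C3 closes a ring of three atoms: C3, C4 and the oxygen between them. In the product C3 bears the methylene end outside this ring, and C4 bears the amino group and O6, now an ester oxygen.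

B3LYP-D3(BJ)/def2-SVP, gas phase, for energies, geometries and harmonic frequencies alike; in this class one molecule passes through the saddle point, and both barriers count from the minimum at the reactant end of the path. No vibration is ever at rest; what all of them keep at absolute zero is the zero-point energy, and its change enters the barrier. This step has an electronic barrier of 84.3 kcal/mol; with zero-point energy it stands at 82.1 kcal/mol: a correction of -2.2 kcal/mol. Counted over 118 of the class's steps, the correction has a median of -2.3 kcal/mol; the middle four fifths reach from -3.8 kcal/mol to -1.5 kcal/mol; the step told here lies inside that range. With only the electronic barrier of a further step in hand: take off 2.3 kcal/mol, keep 1.5 kcal/mol as margin; at least four of five counted steps lay inside. What the median correction gives here, 82.0 kcal/mol, misses the computed 82.1 kcal/mol by 0.1 kcal/mol: inside the margin.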